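Each carbon of the double bond in `C/C=C/C` carries one methyl group and one hydrogen, and the two methyl groups stand trans across that bond as drawn. The second molecule, `O=CNO`, is a formamide with a hydroxy group on nitrogen: its carbonyl carbon carries one hydrogen beside the carbonyl oxygen, and its nitrogen carries one hydrogen beside the hydroxy group. The reaction as drawn is `C/[CH:1]=[CH:8]/C.O=[CH:4][NH:3]O>>C[CH:1]([CH:8](C)[CH:4]=O)[NH:3]O`. Sorted by what happens to the bonds, this step stands with steps that start from two molecules, from a public data set, recomputed at one level, in which likewise a carbon-carbon bond forms, a carbon-nitrogen bond forms, a carbon-nitrogen bond breaks and a carbon-carbon double bond becomes a single bond. For the class it counts which bonds change and which of them share an atom, nothing else in the molecules; no member has more than 10 non-hydrogen atoms. In the alkene, C1 and C8 are the two carbons of the double bond, and each has its own methyl group as a neighbour. In the formamide, C4 is the carbonyl carbon, N3 is the nitrogen, and the amide bond N3-C4 joins them. That amide bond breaks, and its two ends attach to the alkene carbons: C8-C4 forms at the carbonyl end and C1-N3 forms at the nitrogen end. C8-C1 drops to a single bond. At the saddle point the reacting atoms form a ring of four atoms, in the sequence C1, C8, C4, N3. The product is `C[CH:8]([CH:4]=O)[CH:1](C)[NH:3]O`, an open chain in which C8 now bears an aldehyde group and the neighbouring C1 bears a hydroxyamino group.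

Measured from the separated molecules, the two barriers share one level, B3LYP-D3(BJ)/def2-SVP, which also gave geometries and harmonic frequencies; each gas counts as ideal, 1 atm, 298.15 K; in this class two molecules meet at the saddle point. From electronic to Gibbs free energy a barrier adds three changes: zero-point energy, thermal enthalpy, and entropy times minus the temperature. In electronic energy the barrier is 39.0 kcal/mol, in free energy 53.7 kcal/mol: this step's correction comes to +14.7 kcal/mol. At the saddle point the two partners travel and tumble as one body; the free motion that is lost shows in the entropy term, +14.0 kcal/mol by itself. Among 210 steps of this class the correction runs from +12.6 kcal/mol to +15.5 kcal/mol in four cases of five, with +14.1 kcal/mol as its median; the step told here lies inside that range. On a further step of the class add 14.1 kcal/mol to the electronic barrier and keep a margin of 1.5 kcal/mol: that held in at least four of five counted steps. For this step the sum is 53.1 kcal/mol, the computed barrier 53.7 kcal/mol: a gap of 0.6 kcal/mol, inside the margin.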